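How high is the barrier of the step below, and on what does the number depend? In `[CH2:3]=[N+:5]=[N-:1].Clc1ccc(C[C:7]#[CH:9])cc1>>Clc1ccc(C[C:7]2=[CH:9][N:1]=[N:5][CH2:3]2)cc1`, the carbon C3 of the dipole carries two hydrogens, N5 stands in the middle, and N1 is the bare terminal nitrogen. On the alkyne, C7 bears a methylene group that leads to the chlorophenyl ring, while C9 bears one hydrogen. The chlorine stands on that ring, para to the methylene group, and sits on no reacting atom. Two bonds form, C3-C7 and N1-C9, and they close a ring of five atoms that includes N5.

As drawn, from left to right, this step is a 1,3-dipolar cycloaddition of a diazo compound to an alkyne.

The forecaster reasoned that the step should cost energy because both linear units would have to bend and give up part of their pi bonding. It reasoned that the benzyl group beside the new C3-C7 bond would push the barrier up a little. The forecaster expected the reaction to release energy because the pi bonds and the high-energy diazo unit would give way to two new sigma bonds in a ring.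

What is needed now is the height of the saddle point. Unless something else is named, barriers are counted from the separated molecules and given in electronic energy, in the gas phase, at ωB97M-V/def2-TZVP//B3LYP-D3(BJ)/def2-SVP. The calculation gives a 16.7 kcal/mol barrier in electronic energy above the separated molecules at ωB97M-V/def2-TZVP//B3LYP-D3(BJ)/def2-SVP in the gas phase. The blind forecast of 18.0 kcal/mol for the barrier in electronic energy above the separated molecules at ωB97M-V/def2-TZVP//B3LYP-D3(BJ)/def2-SVP in the gas phase came out 1.3 kcal/mol too high, which counts as a hit.

The partners also meet in a complex, a minimum at the reactant end of the path. The same saddle point then carries a 20.7 kcal/mol barrier in electronic energy above the complex of the two partners at ωB97M-V/def2-TZVP//B3LYP-D3(BJ)/def2-SVP in the gas phase. The gap between these two zeros is quoted at the level of the geometry. Counted from the complex of the two partners the barrier in electronic energy at B3LYP-D3(BJ)/def2-SVP in the gas phase is 5.2 kcal/mol higher than counted from the separated molecules. The depth of the complex is no sharp number here: in a double-zeta basis close partners borrow each other's basis functions, and that lowers both the complex and the transition state by a few kcal/mol against the separated molecules.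

The next variable is the level of theory, on unchanged structures. Level after level on the same structures (the saddle point and the minima on both sides, from B3LYP-D3(BJ)/def2-SVP), the barrier in electronic energy above the separated molecules in the gas phase reads 13.3 kcal/mol at B3LYP-D3(BJ)/def2-SVP, 18.3 kcal/mol at M06-2X/def2-TZVP, 14.1 kcal/mol at PBE0-D3(BJ)/def2-TZVP, 16.1 kcal/mol at ωB97X-D/def2-SVP and 16.7 kcal/mol at ωB97M-V/def2-TZVP. Measured against the level of the geometry, in electronic energy in the gas phase, the change from B3LYP-D3(BJ)/def2-SVP to M06-2X/def2-TZVP//B3LYP-D3(BJ)/def2-SVP raises the barrier, counted from the separated molecules, by 5.0 kcal/mol. Beside that comparison, in electronic energy in the gas phase, the change from B3LYP-D3(BJ)/def2-SVP to PBE0-D3(BJ)/def2-TZVP//B3LYP-D3(BJ)/def2-SVP moves the barrier, counted from the separated molecules, by 0.8 kcal/mol: the two values count as about the same. The third comparison is a plain one: in electronic energy in the gas phase, the change from B3LYP-D3(BJ)/def2-SVP to ωB97X-D/def2-SVP//B3LYP-D3(BJ)/def2-SVP raises the barrier, counted from the separated molecules, by 2.8 kcal/mol.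

The continuum media come last. Acetonitrile comes first: the barrier, counted from the separated molecules, rises by 1.6 kcal/mol on the way from the gas phase into a conductor-like polarizable continuum model of acetonitrile, at B3LYP-D3(BJ)/def2-SVP, in electronic energy, and the barrier, counted from the separated molecules, moves by 0.8 kcal/mol on the way from the gas phase into the SMD (solvation model based on density) continuum model of acetonitrile, at B3LYP-D3(BJ)/def2-SVP, in electronic energy: the two values count as about the same. Toluene comes next: the barrier, counted from the separated molecules, moves by 0.9 kcal/mol on the way from the gas phase into a conductor-like polarizable continuum model of toluene, at B3LYP-D3(BJ)/def2-SVP, in electronic energy: the two values count as about the same, and the barrier, counted from the separated molecules, moves by 0.4 kcal/mol on the way from the gas phase into the SMD (solvation model based on density) continuum model of toluene, at B3LYP-D3(BJ)/def2-SVP, in electronic energy: the two values count as about the same.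

The path ends in the five-membered ring of the product. The step has a reaction energy of -56.7 kcal/mol in electronic energy between the separate, relaxed molecules of the two sides at ωB97M-V/def2-TZVP//B3LYP-D3(BJ)/def2-SVP in the gas phase. It also has a reaction energy of -52.6 kcal/mol in electronic energy between the minima at the two ends of the path at ωB97M-V/def2-TZVP//B3LYP-D3(BJ)/def2-SVP in the gas phase. The geometry's level gives a reaction energy of -49.8 kcal/mol in electronic energy between the minima at the two ends of the path at B3LYP-D3(BJ)/def2-SVP in the gas phase. The blind forecast of -48.0 kcal/mol for the reaction energy in electronic energy between the separate, relaxed molecules of the two sides at ωB97M-V/def2-TZVP//B3LYP-D3(BJ)/def2-SVP in the gas phase came out 8.7 kcal/mol too high.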